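Start with the structures as drawn, before any energy: `C/[N+:1]([CH2-:4])=[CH:5]/[C:7](C)=O.CO/[CH:8]=[CH:3]/C>>CO[C@@H:8]1[CH2:4][N:1](C)[C@@H:5]([C:7](C)=O)[C@H:3]1C`. What sits on the reacting atoms? In the left-hand molecule, N1 carries a methyl group and a formal positive charge. One neighbour is C4, a methylene end with the formal negative charge. The other is C5, which carries one hydrogen and, through C7, an acetyl group. In the alkene, C8 carries a methoxy group and C3 carries a methyl group.

Which bonds have to change? Two bonds form, C5-C3 and C4-C8, and C3-C8 and N1-C5 each drop to a single bond. The product is a five-membered ring made of N1, C4, C8, C3 and C5. The step drawn here, read from left to right, is a 1,3-dipolar cycloaddition of an azomethine ylide to an alkene.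

The saddle point and the minima on both sides were optimised at B3LYP-D3(BJ)/def2-SVP in the gas phase. This saddle point has the exo shape, and it is s-cis at the carbonyl group on C5. Every other level here is a single point on those structures. So two questions are open for you. How high is the barrier, and how far does the number differ from level to level?

Energies are given in electronic energy at B3LYP-D3(BJ)/def2-SVP in the gas phase and a barrier is counted from the separated molecules, unless something else is named. What does the optimisation level itself say? The calculation gives a 5.0 kcal/mol barrier at B3LYP-D3(BJ)/def2-SVP in the gas phase, in electronic energy, above the separated molecules. For the step as a whole, you get a -46.2 kcal/mol reaction energy at B3LYP-D3(BJ)/def2-SVP in the gas phase, in electronic energy, between the separate, relaxed molecules of the two sides.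

Now stay with the same basis set and turn to the first single point. Here you read a 15.5 kcal/mol barrier at B3LYP/def2-SVP//B3LYP-D3(BJ)/def2-SVP in the gas phase, in electronic energy, above the separated molecules. Its figure for the whole step is a -37.0 kcal/mol reaction energy at B3LYP/def2-SVP//B3LYP-D3(BJ)/def2-SVP in the gas phase, in electronic energy, between the separate, relaxed molecules of the two sides. How far apart are the two barriers? With B3LYP-D3(BJ)/def2-SVP as the reference, B3LYP/def2-SVP//B3LYP-D3(BJ)/def2-SVP gives a barrier, counted from the separated molecules, that is 10.5 kcal/mol higher, in electronic energy in the gas phase.

Next, take the functional of the optimisation level again, with another basis set. This single point returns a 9.6 kcal/mol barrier at B3LYP-D3(BJ)/def2-TZVP//B3LYP-D3(BJ)/def2-SVP in the gas phase, in electronic energy, above the separated molecules. The step as a whole comes out as a -39.0 kcal/mol reaction energy at B3LYP-D3(BJ)/def2-TZVP//B3LYP-D3(BJ)/def2-SVP in the gas phase, in electronic energy, between the separate, relaxed molecules of the two sides. And the distance from the starting level? With B3LYP-D3(BJ)/def2-SVP as the reference, B3LYP-D3(BJ)/def2-TZVP//B3LYP-D3(BJ)/def2-SVP gives a barrier, counted from the separated molecules, that is 4.6 kcal/mol higher, in electronic energy in the gas phase.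

Then comes a level with another functional and another basis set. Computed on the same structures, the step has a 6.2 kcal/mol barrier at M06-2X/6-31G(d)//B3LYP-D3(BJ)/def2-SVP in the gas phase, in electronic energy, above the separated molecules. Its overall figure is a -56.3 kcal/mol reaction energy at M06-2X/6-31G(d)//B3LYP-D3(BJ)/def2-SVP in the gas phase, in electronic energy, between the separate, relaxed molecules of the two sides. What is the gap this time? With B3LYP-D3(BJ)/def2-SVP as the reference, M06-2X/6-31G(d)//B3LYP-D3(BJ)/def2-SVP gives a barrier, counted from the separated molecules, that is 1.2 kcal/mol higher, in electronic energy in the gas phase.

One level remains. For the saddle point, you now find an 11.4 kcal/mol barrier at ωB97X-D/def2-TZVP//B3LYP-D3(BJ)/def2-SVP in the gas phase, in electronic energy, above the separated molecules. For the whole step, you find a -49.8 kcal/mol reaction energy at ωB97X-D/def2-TZVP//B3LYP-D3(BJ)/def2-SVP in the gas phase, in electronic energy, between the separate, relaxed molecules of the two sides. And the last gap? With B3LYP-D3(BJ)/def2-SVP as the reference, ωB97X-D/def2-TZVP//B3LYP-D3(BJ)/def2-SVP gives a barrier, counted from the separated molecules, that is 6.4 kcal/mol higher, in electronic energy in the gas phase. Endo and exo go by the alkene's methyl group here, and not by its ether group.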